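Question: for the ring closure of `[CH2:8]=[CH:3][C:5](=[CH2:9])C` with `[CH2:1]=[CH:6]C(=O)OCC#N` to `CC1=CC[C@H](C(=O)OCC#N)CC1`, how high is the barrier, how long are the two new bonds at the saddle point, and where along the way does that saddle point lie?

The forecaster could see the drawn structures, the list of bonds that change, the method and the medium. It could see no energy, no distance and no bond order. To fix the names, partner A is `[CH2:8]=[CH:3][C:5](=[CH2:9])C`, which bears C3, C5, C8 and C9, and partner B is `[CH2:1]=[CH:6]C(=O)OCC#N`, which bears C1 and C6. Reading the drawings, C8-C6 forms and C9-C1 forms, and the product is a six-membered ring with the methyl group on C5 and the ester group on C6. Within partner A the bonds C8-C3 and C5-C9 each drop to a single bond, and C3-C5 rises to a double bond. Within partner B the bond C6-C1 drops to a single bond. The transition state is endo, with the ester carbonyl group s-cis to the C6-C1 double bond, and its reacting atoms form a ring of six.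

The forecaster reasoned that the ester group draws electron density out of the alkene of the second molecule, above all from C1. It thought that the methyl group on C5 pushes density into the four-carbon chain, and that C9 should be the end readiest to attack. The contact of C9 with C1 was therefore expected to be the shorter of the two at the saddle point. The contact of C8 with C6 was expected to stay longer, since the forecaster pictured C6 as the carbon that carries the ester group and a partial negative charge. The forecaster judged the overall amount of bond making to be middling, so it guessed a central transition state. For the energy, the forecaster assumed an easy electronic climb, and it expected the cost of bringing two free molecules into one structure to add to that climb in free energy.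

Now the calculation, beginning with the geometry. At the optimised saddle point the contact next to the ester-bearing carbon appears as a C8-C6 distance of 2.56 Å at the transition state. On this distance, the forecast of 2.55 Å for C8-C6 was 0.01 Å too short, which counts as a hit. The other contact is found with a C9-C1 distance of 2.04 Å. The forecast of 2.20 Å for C9-C1 was 0.16 Å too long. For scale, the finished ring has a C8-C6 distance of 1.54 Å at the product end of the path and a C9-C1 distance of 1.53 Å.

The next question is how much bonding these distances stand for. One convention is needed here: bond orders are Wiberg bond orders in the IAO basis and charges are IAO charges, at B3LYP-D3(BJ)/def2-SVP. Measured that way, the bond order of C9-C1 at the transition state, 0.48, is larger than that of C8-C6, 0.22. Set against the values in the finished ring, C8-C6 has covered 21% of the way to its product bond order at the transition state, while C9-C1 has covered 47% of the way to its product bond order. The bonds already present have moved as well: partner A shows a bond order of 1.61 for C8-C3, a bond order of 1.41 for C5-C9 and a bond order of 1.31 for C3-C5, and partner B shows a bond order of 1.43 for C6-C1. The same analysis assigns a synchronicity of 0.63 at the transition state, and the path runs in one stage. For the pair of new bonds, the two forming bonds have made 34% of their change in bond order on average at the transition state. As to the place of the saddle point, the blind forecast that the transition state would be central does not hold: this is an early transition state.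

What remains is the energy. The convention is this: the level is B3LYP-D3(BJ)/def2-TZVP//B3LYP-D3(BJ)/def2-SVP in the gas phase and the energies are given in free energy (low modes after Grimme, 1 M), unless something else is named; a barrier is counted from the separated molecules. The ring closure comes with a reaction energy of -21.5 kcal/mol in free energy (low modes after Grimme, 1 M) between the separate, relaxed molecules of the two sides at B3LYP-D3(BJ)/def2-TZVP//B3LYP-D3(BJ)/def2-SVP in the gas phase. How does the climb depend on the method applied to the same geometries? One alternative treatment yields a 26.4 kcal/mol barrier in free energy (low modes after Grimme, 1 M) above the separated molecules at ωB97X-D/6-311+G(d,p)//B3LYP-D3(BJ)/def2-SVP in the gas phase. Another yields a 17.9 kcal/mol barrier in free energy (low modes after Grimme, 1 M) above the separated molecules at PBE0-D3(BJ)/def2-SVP//B3LYP-D3(BJ)/def2-SVP in the gas phase. The reference treatment arrives at a 24.2 kcal/mol barrier in free energy (low modes after Grimme, 1 M) above the separated molecules at B3LYP-D3(BJ)/def2-TZVP//B3LYP-D3(BJ)/def2-SVP in the gas phase. Against this last figure, the blind forecast of 26.0 kcal/mol for the barrier in free energy (low modes after Grimme, 1 M) above the separated molecules at B3LYP-D3(BJ)/def2-TZVP//B3LYP-D3(BJ)/def2-SVP in the gas phase was 1.8 kcal/mol too high, which counts as a hit. With the geometries unchanged, a better level, ωB97M-V/def2-TZVP, gives this step a reaction energy of -29.8 kcal/mol in free energy.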